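Where on the way to the ring does this step reach its transition state, and how high does that point stand? Start with the drawing: `C[Si](C)(C)C[C:9]#[N+:2][CH2-:8].C[N:6]=[CH2:4]>>C[Si](C)(C)C[C:9]1=[N:2][CH2:8][N:6](C)[CH2:4]1`. The step drawn here, read from left to right, is a 1,3-dipolar cycloaddition of a nitrile ylide to an imine. Partner A is `[CH2-:8][N+:2]#[C:9]C[Si](C)(C)C`, which bears N2, C8 and C9, and partner B is `[CH2:4]=[N:6]C`, which bears C4 and N6.

What can you read off the structures? As drawn, C9 is triple-bonded to N2 and carries a methylene group with the trimethylsilyl group on it. N2 has a formal positive charge, and C8, a methylene end on N2, has a formal negative one. In partner B, C4 is a methylene end double-bonded to N6, and N6 bears a methyl group. What has to change? Two bonds form, C9-C4 and C8-N6, while C9-N2 drops to a double bond and C4-N6 drops to a single bond. The product ring has five members.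

Which pairing of frontier orbitals stands closer in energy? The gap from the HOMO of partner B to the LUMO of partner A at B3LYP-D3(BJ)/def2-SVP, 6.9 eV, is larger than the gap from the HOMO of partner A to the LUMO of partner B at B3LYP-D3(BJ)/def2-SVP, 4.9 eV.

Now go to the transition state. How long are the new bonds there? The optimised structure has 2.27 Å for C9-C4 and 2.44 Å for C8-N6 at the transition state. Then come C9-C4 at 1.52 Å at the product end of the path and C8-N6 at 1.46 Å. For the progress of each bond, by bond order is meant the Wiberg bond order in the IAO basis, at B3LYP-D3(BJ)/def2-SVP. How far has each one come? C9-C4 stands at 30% of its change in bond order at the transition state, and C8-N6 stands at 22% of its change in bond order. Where does that place the saddle point? The two forming bonds have made 26% of their change in bond order on average, and the transition state is early. How many stages does the path pass through? The path has a single stage.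

Now for the energies: here the level is ωB97M-V/def2-TZVP//B3LYP-D3(BJ)/def2-SVP in the gas phase, energies are told in electronic energy and a barrier is measured from the separated molecules, save where something else is named. What does it cost to bend each partner into shape? The electronic distortion energy of partner B at B3LYP-D3(BJ)/def2-SVP in the gas phase, 5.1 kcal/mol, is smaller than that of partner A, 10.8 kcal/mol. And what happens once the bent partners meet? The pair shows an electronic interaction energy of -14.1 kcal/mol between the two distorted partners at the transition state at B3LYP-D3(BJ)/def2-SVP in the gas phase.

How high is the climb, then? The calculation gives a barrier of 4.5 kcal/mol above the separated molecules, in electronic energy at ωB97M-V/def2-TZVP//B3LYP-D3(BJ)/def2-SVP in the gas phase. And where does the step end? The closed ring comes with a reaction energy of -69.5 kcal/mol between the separate, relaxed molecules of the two sides, in electronic energy at ωB97M-V/def2-TZVP//B3LYP-D3(BJ)/def2-SVP in the gas phase.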